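A: The drawing comes first: `CS[C:1](=[S:9])[O:5][C@H:3](C(=O)C(F)(F)F)[CH3:7]>>CS[C:1]([SH:9])=[O:5].O=C(C(F)(F)F)[CH:3]=[CH2:7]`. C3 carries O5, a methyl group made up of C7 and its hydrogens, and a carbonyl group capped by a trifluoromethyl group. O5 is bonded to C1, and C1 also bears a methylthio group and S9, drawn with a double bond.

B: What changes between the two sides?

A: H7-C7 breaks, H7-S9 forms and C3-O5 breaks. C7-C3 rises to a double bond, O5-C1 rises to a double bond, and C1-S9 drops to a single bond. The reacting atoms form a ring of six atoms at the transition state.

B: Give the step its name.

A: The step drawn here, read from left to right, is a Chugaev elimination.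

B: So what is open? How high is the saddle point, and which energy, counted from where, deserves the word barrier?

A: We need a convention: unless something else is named, an energy here is an electronic energy at ωB97M-V/def2-TZVP on geometries from B3LYP-D3(BJ)/def2-SVP in the gas phase, and a barrier is counted from the reactant at its lowest located minimum. On that footing the step has a barrier in electronic energy above the reactant at its lowest located minimum at ωB97M-V/def2-TZVP//B3LYP-D3(BJ)/def2-SVP in the gas phase that comes to 43.8 kcal/mol.

B: Now the zero-point energy.

A: Going from electronic energy to electronic energy with zero-point energy at B3LYP-D3(BJ)/def2-SVP in the gas phase lowers the barrier, counted from the reactant at its lowest located minimum, by 3.4 kcal/mol. The climb then stands as a barrier in electronic energy with zero-point energy above the reactant at its lowest located minimum at ωB97M-V/def2-TZVP//B3LYP-D3(BJ)/def2-SVP in the gas phase that comes to 40.4 kcal/mol.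

B: What is the enthalpy of activation, strictly?

A: It is the heat content of the transition state minus the heat content of the reactant. The calculation arrives at a barrier in enthalpy above the reactant at its lowest located minimum at ωB97M-V/def2-TZVP//B3LYP-D3(BJ)/def2-SVP in the gas phase that comes to 40.2 kcal/mol.

B: And the free energy?

A: Here we reach a barrier in free energy (harmonic, 1 atm) above the reactant at its lowest located minimum at ωB97M-V/def2-TZVP//B3LYP-D3(BJ)/def2-SVP in the gas phase that comes to 40.6 kcal/mol.

B: What about the treatment of the low modes?

A: That version is a barrier in free energy (low modes after Grimme, 1 atm) above the reactant at its lowest located minimum at ωB97M-V/def2-TZVP//B3LYP-D3(BJ)/def2-SVP in the gas phase that comes to 40.7 kcal/mol.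

B: Then the standard state.

A: The harmonic treatment gives a barrier in free energy (harmonic, 1 M) above the reactant at its lowest located minimum at ωB97M-V/def2-TZVP//B3LYP-D3(BJ)/def2-SVP in the gas phase that comes to 40.6 kcal/mol. The Grimme treatment gives a barrier in free energy (low modes after Grimme, 1 M) above the reactant at its lowest located minimum at ωB97M-V/def2-TZVP//B3LYP-D3(BJ)/def2-SVP in the gas phase that comes to 40.7 kcal/mol.

B: There is one reactant here, with no partner to separate from. From where else can the count begin?

A: The minimum at the reactant end of the path is a starting point of its own, and counting from it yields a barrier in electronic energy above the minimum at the reactant end of the path at ωB97M-V/def2-TZVP//B3LYP-D3(BJ)/def2-SVP in the gas phase that comes to 43.8 kcal/mol.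

B: Where does the step lead?

A: The path has a reaction energy in electronic energy between the minima at the two ends of the path at B3LYP-D3(BJ)/def2-SVP in the gas phase that comes to 3.7 kcal/mol.

B: It also has a reaction energy in electronic energy between the minima at the two ends of the path at ωB97M-V/def2-TZVP//B3LYP-D3(BJ)/def2-SVP in the gas phase that comes to 4.5 kcal/mol.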